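The reaction `[CH2:2]=[N+:5]=[N-:3].FC(F)[C:1]#[CH:6]>>FC(F)[C:1]1=[CH:6][N:3]=[N:5][CH2:2]1` joins a diazo compound to an alkyne that carries a difluoromethyl group on C1. C2-C1 forms between the diazo carbon and that substituted alkyne carbon, N3-C6 forms between the terminal nitrogen and the terminal alkyne carbon, and a ring of five atoms closes. In the same step C2-N5 drops to a single bond, and the triple bond C1-C6 becomes a double bond as drawn. The second member keeps the alkyne and replaces one hydrogen on C2 by a methoxycarbonyl group, as in `COC(=O)C=[N+]=[N-]`. The varied group thus stands directly on an atom that forms a new bond.

The forecaster reasoned that the difluoromethyl group would make the alkyne the electrophile and the diazo compound the nucleophile. It pictured the hydrogen member with a raised filled orbital concentrated on C2 and a strong match to the empty orbital of the alkyne. The forecaster expected the ester group to drain density from C2, and it expected that match to weaken. The forecaster concluded that the hydrogen member would have the lower barrier. The forecaster reasoned that the ester member would still keep nucleophilic character at C2, and it judged the size of the gap accordingly.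

Energies are given in electronic energy at ωB97M-V/def2-TZVP//B3LYP-D3(BJ)/def2-SVP in the gas phase and a barrier is counted from the separated molecules, unless something else is named. The blind forecast that the hydrogen member would have the lower barrier holds: the barrier in electronic energy above the separated molecules at ωB97M-V/def2-TZVP//B3LYP-D3(BJ)/def2-SVP in the gas phase for the hydrogen member, 10.7 kcal/mol, is lower than that for the methoxycarbonyl member, 16.0 kcal/mol. As to the size of the difference, the blind forecast of 4.0 kcal/mol for the gap by which the hydrogen member would lie below the other, both barriers taken in electronic energy above the separated molecules at ωB97M-V/def2-TZVP//B3LYP-D3(BJ)/def2-SVP in the gas phase, came out 1.3 kcal/mol too small, which counts as a hit. In the calculation, the barrier in electronic energy above the separated molecules at ωB97M-V/def2-TZVP//B3LYP-D3(BJ)/def2-SVP in the gas phase of the methoxycarbonyl member lies 5.3 kcal/mol above that of the hydrogen member.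

Next come the two transition states, where the reacting atoms of each member form a ring of five atoms and the carbonyl group of the methoxycarbonyl member stands s-trans. The inquiry begins at the varied carbon. The hydrogen member shows C2-C1 at 2.21 Å and N3-C6 at 2.39 Å at the transition state of the hydrogen member, and the methoxycarbonyl member shows C2-C1 at 2.22 Å and N3-C6 at 2.25 Å at the transition state of the methoxycarbonyl member. Bond orders are Wiberg bond orders in the IAO basis, at B3LYP-D3(BJ)/def2-SVP. The two members are about the same in the C2-C1 distance and the mean share of their change in bond order that the two forming bonds have made, all at the transition state. At the bond to the terminal nitrogen, N3-C6 at the transition state of the methoxycarbonyl member, 2.25 Å, is shorter than that bond at the transition state of the hydrogen member, 2.39 Å. For how evenly the two new bonds form, the synchronicity at the transition state of the hydrogen member, 0.84, is smaller than that at the transition state of the methoxycarbonyl member, 0.94. On the position along the path, the transition state is early in both members. Where the step ends, the reaction energy in electronic energy between the separate, relaxed molecules of the two sides at ωB97M-V/def2-TZVP//B3LYP-D3(BJ)/def2-SVP in the gas phase for the methoxycarbonyl member, -52.2 kcal/mol, is higher than that for the hydrogen member, -60.5 kcal/mol.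

Does the N3-C6 distance at the transition state go along with the barrier here?

In this pair the lower barrier in electronic energy above the separated molecules at ωB97M-V/def2-TZVP//B3LYP-D3(BJ)/def2-SVP in the gas phase goes with the longer N3-C6 distance at the transition state.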